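Start with what sits on the reacting atoms of `C[C:3]#[C:8]CC(=O)OC`: C3 carries a methyl group, and C8 carries a methylene group that leads on to the methyl ester. These two carbons are the ends of the triple bond C8-C3. And the partner? In `[N-:7]=[N+:4]=[O:5]` you have a chain of three atoms, with the negative formal charge drawn on N7, the positive one on N4, and O5 at the other end. Here is the whole reaction as drawn: `[N-:7]=[N+:4]=[O:5].COC(=O)C[C:8]#[C:3]C>>COC(=O)C[c:8]1[o:5][n:4][n:7][c:3]1C`. The step drawn here, read from left to right, is a 1,3-dipolar cycloaddition of nitrous oxide to an alkyne. Which bonds must form? Two of them: O5-C8 and N7-C3. What do you get? A new ring of five atoms, with the methylene group and its ester on C8, next to O5, and the methyl group on C3, next to N7. On geometries from B3LYP-D3(BJ)/def2-SVP throughout: electronic energies in the gas phase, with barriers from the separated molecules. 28.2 kcal/mol at B3LYP/def2-SVP, 23.2 kcal/mol at B3LYP-D3(BJ)/def2-SVP: this step's barrier moves by -5.0 kcal/mol between the two. Computed alike, 119 steps of its class show a median move of -4.4 kcal/mol; the middle eight tenths reach from -5.2 kcal/mol to -3.9 kcal/mol: this step lies inside that span. For a next step of this class computed alike, add the class's median to its barrier at B3LYP/def2-SVP and allow 0.8 kcal/mol either way for the barrier at B3LYP-D3(BJ)/def2-SVP: it held in eight of ten or more of these steps. By themselves this step's two barriers differ by 5.0 kcal/mol; counting the median in, the sum is 23.8 kcal/mol, the distance 0.6 kcal/mol: within the allowance. This step belongs to the 119 steps counted.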